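`C[C:6](=[CH2:5])[C:7](c1cccc([N+](=O)[O-])c1)=[N+:2]=[N-:9]`

Closing C5-N9 in `C[C:6](=[CH2:5])[C:7](c1cccc([N+](=O)[O-])c1)=[N+:2]=[N-:9]>>C[C:6]1=[C:7](c2cccc([N+](=O)[O-])c2)[N:2]=[N:9][CH2:5]1` has a barrier: how far does that barrier move between two kinds of calculation, and what should I allow for on a next step of this class?

As drawn, from left to right, this step is a 1,5-electrocyclisation of a vinyldiazo compound to a 3H-pyrazole.

The bond to be made is C5-N9, and the drawing shows no bond that has to be broken outright. The reactant is an open chain of five atoms: C5, C6, C7, N2, N9. C5 is a terminal methylene carbon with two hydrogens, double-bonded to C6. C6 carries a methyl group and is joined by a single bond to C7. C7 bears an aryl group, a benzene ring with a nitro group in the meta position, and it is double-bonded to N2. N2 is the central nitrogen of the diazo group and holds the formal plus charge; N9, at the end of the chain, holds the formal minus charge. In the product, C5-N9 closes a five-membered ring of three carbons and two nitrogens. C5-C6 drops to a single bond, which leaves C5 a ring methylene between C6 and N9. C6-C7 rises to a double bond inside the ring. C7 is now singly bonded to N2, and N2 and N9 are neutral, with a double bond between them.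

Gas phase, electronic energies, barriers from the reactant at its lowest located minimum; the geometries come from B3LYP-D3(BJ)/def2-SVP. +1.3 kcal/mol: by so much this step's barrier moves from B3LYP-D3(BJ)/def2-SVP, 23.4 kcal/mol, to ωB97M-V/def2-TZVP, 24.7 kcal/mol. That move has a median of +0.7 kcal/mol in its class (65 steps computed alike) and runs from -0.4 kcal/mol to +1.1 kcal/mol in eight of ten: this step lies over the upper end of that span. Here the allowance outweighs the class's median move, +0.7 kcal/mol; for a next step of this class computed alike, add the class's median to its barrier at B3LYP-D3(BJ)/def2-SVP and allow 1.1 kcal/mol either way for the barrier at ωB97M-V/def2-TZVP: it held in eight of ten or more of these steps. Taken as it is, this step's barrier at B3LYP-D3(BJ)/def2-SVP misses the one at ωB97M-V/def2-TZVP by 1.3 kcal/mol; adding the median gives 24.1 kcal/mol and leaves 0.6 kcal/mol: within the allowance; the allowance is the longer of the span's two sides from the median, so a step beyond the end nearer the median can still lie within the allowance. This step does not belong to the 65 steps counted.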